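The reaction `C1COC([C@H:5]2[CH:6]=[CH:8][O:3]2)O1>>C1COC(/[CH:5]=[CH:6]/[CH:8]=[O:3])O1` starts from a four-membered ring of O3, C5, C6 and C8. C5 is a stereocentre bearing one hydrogen and a dioxolane ring, joined through the carbon between its two oxygens; C6 and C8 each bear one hydrogen and share the double bond of the four-membered ring, and O3 links C8 to C5. The step drawn here, read from left to right, is a four-electron ring opening of a 2H-oxete. O3-C5 breaks, which opens the four-membered ring into a chain. O3-C8 rises to a double bond, giving an aldehyde group at C8. C6-C5 rises to a double bond, and C8-C6 drops to a single bond. In the product, C5 is no longer a stereocentre, and the dioxolane ring and C8 stand trans on the double bond between C5 and C6. A solvent model enters by single points alone, on the geometries optimised in the gas phase; one level serves throughout, B3LYP-D3(BJ)/def2-SVP, and the energies are electronic; every barrier is taken from the reactant at its lowest located minimum. The barrier of this step is 24.9 kcal/mol in the gas phase, 24.5 kcal/mol in a conductor-like polarizable continuum model of toluene; that makes a shift of -0.4 kcal/mol. With 318 steps of this class counted, the median shift of the barrier is -0.9 kcal/mol; eight of ten lie between -1.3 kcal/mol and -0.4 kcal/mol; this step, itself counted, lies at the upper edge of that span. Turning to a further step of this class, the class's rule gives that step's barrier in the conductor-like model of toluene as the one in the gas phase less 0.9 kcal/mol, the margin being 0.5 kcal/mol, the span's greatest distance from the median; no error of a continuum model is in that margin, only the spread of the shift; at 0.5 kcal/mol the margin is over half of the median's 0.9 kcal/mol: the rule says which way the barrier shifts rather than how far. Taking this step as the case, 24.9 kcal/mol less 0.9 kcal/mol is 24.0 kcal/mol; computed in the conductor-like model of toluene, the barrier is 24.5 kcal/mol, and that leaves 0.5 kcal/mol, inside the margin; had nothing been taken off, only 0.4 kcal/mol would lie between the two: this step is served better without the rule.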